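`c1ccc([N-:5][N+:4]#[CH:2])cc1.FC(F)(F)[N:6]=[CH2:7]`

Which bonds have to be made and which broken among C2, N4, N5, N6 and C7 in `c1ccc([N-:5][N+:4]#[CH:2])cc1.FC(F)(F)[N:6]=[CH2:7]>>FC(F)(F)[N:6]1[CH:2]=[N:4][N:5](c2ccccc2)[CH2:7]1`?

The step drawn here, read from left to right, is a 1,3-dipolar cycloaddition of a nitrile imine to an imine.

What are the two molecules on the left? The nitrile imine `[CH:2]#[N+:4][N-:5]c1ccccc1` is an open chain of C2, N4 and N5. C2 bears one hydrogen and is triply bonded to N4, which carries a formal positive charge. N5 carries a formal negative charge and a phenyl ring. The imine `[CH2:7]=[N:6]C(F)(F)F` has its double bond between N6 and C7. C7 is a methylene end, and N6 bears a trifluoromethyl group.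

What stands on the right? The product `FC(F)(F)[N:6]1[CH:2]=[N:4][N:5](c2ccccc2)[CH2:7]1` is a single molecule with a five-membered ring of N6, C2, N4, N5 and C7. Its structure carries no formal charges.

Which bonds are new, and which are gone? C2-N6 forms, joining the carbon with one hydrogen to the nitrogen with the trifluoromethyl group. N5-C7 forms, joining the nitrogen with the phenyl ring to the methylene carbon. No bond breaks as drawn. N6-C7 drops to a single bond, and C2-N4 is drawn as a double bond in the product.

What surrounds the two carbons in the ring? C7 stands between N5 and N6 as a ring methylene. C2 stands between N4 and N6 and bears its one hydrogen.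

The two levels differ in how the energy is computed, not in the structures: the geometries are those of B3LYP-D3(BJ)/def2-SVP; electronic energies in the gas phase are used throughout; reaction energies are differences between the separate, relaxed molecules of the two sides.

This step's reaction energy reads -62.5 kcal/mol at B3LYP-D3(BJ)/def2-SVP and -54.2 kcal/mol at B3LYP-D3(BJ)/def2-TZVP: a shift of +8.3 kcal/mol.

For this class (56 counted steps), the shift has a median of +7.8 kcal/mol, eight of ten from +6.6 kcal/mol to +9.8 kcal/mol; this step is among those counted and lies inside that span.

For a further step of this class, add 7.8 kcal/mol to its reaction energy at B3LYP-D3(BJ)/def2-SVP to estimate the one at B3LYP-D3(BJ)/def2-TZVP, with a margin of 2.0 kcal/mol (how far that span reaches from its median); the margin tells how well the one level can stand in for the other in this class, not how accurate either is.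

On this step: -62.5 kcal/mol plus 7.8 kcal/mol gives -54.7 kcal/mol; the value computed at B3LYP-D3(BJ)/def2-TZVP is -54.2 kcal/mol; the difference, 0.5 kcal/mol, is inside the margin; taken over unchanged, the value at B3LYP-D3(BJ)/def2-SVP would lie 8.3 kcal/mol from the one at B3LYP-D3(BJ)/def2-TZVP. On the same geometries the more reliable ωB97M-V/def2-TZVP gives this step a reaction energy of -64.8 kcal/mol.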